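What has to be made and broken in `O=C(c1cccc([C:8]#[N+:6][S-:3])c1)C(F)(F)F.Br[C:7]#[CH:4]>>O=C(c1cccc(-[c:8]2[n:6][s:3][cH:4][c:7]2Br)c1)C(F)(F)F`, and what does its barrier come to in two kinds of calculation?

As drawn, from left to right, this step is a 1,3-dipolar cycloaddition of a nitrile sulfide to an alkyne.

The bonds to make are C8-C7 and S3-C4, and nothing in the drawn structures breaks outright. Two further bonds are drawn differently on the two sides. C8-N6 is a triple bond in the nitrile sulfide and a ring bond in the product, and C7-C4 is a triple bond in the alkyne and a ring bond in the product.

Now let us see what each of these atoms carries. The nitrile sulfide is a three-atom chain of C8, N6 and S3. N6 bears the formal positive charge and S3 the formal negative charge, and S3 is the end of the chain. C8 has one substituent, a benzene ring. That ring carries, meta to C8, a ketone carbonyl group whose other neighbour is a trifluoromethyl group. This ketone and its trifluoromethyl group are the same on both sides of the arrow.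

The alkyne is bromoacetylene, with bromine on C7 and hydrogen on C4. The pairing as drawn joins the carbon with the benzene ring, C8, to the carbon with the bromine, C7. The sulfur end, S3, is joined to the carbon with the hydrogen, C4.

What is new in the product is a five-membered isothiazole ring, closed by these two new bonds, and the formal charges are gone. In that ring, C8 bears the benzene ring, C7 the bromine and C4 the hydrogen.

Counted from the separated molecules: electronic energies, gas phase, geometries from B3LYP-D3(BJ)/def2-SVP throughout.

6.8 kcal/mol at B3LYP-D3(BJ)/def2-SVP, 10.4 kcal/mol at ωB97M-V/def2-TZVP: this step's barrier moves by +3.6 kcal/mol between the two.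

Its class, 298 steps computed alike, has a median of +3.9 kcal/mol for that change, with eight of ten from +3.2 kcal/mol to +5.3 kcal/mol: this step lies inside that span.

What to allow for on a next step of this class computed alike: 1.4 kcal/mol around the barrier at B3LYP-D3(BJ)/def2-SVP with the class's median added, as in eight of ten or more of these steps.

Held against this step: the sum, 10.7 kcal/mol, lies 0.3 kcal/mol from the barrier at ωB97M-V/def2-TZVP, 10.4 kcal/mol: inside the allowance.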